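Bonds to make and break in `[N-:6]=[N+:9]=[O:7].C[C:8]#[C:5]c1ccccc1F>>C[c:8]1[n:6][n:9][o:7][c:5]1-c1ccccc1F`: O7-C5 and N6-C8 form, and no bond is drawn as breaking outright. As drawn, from left to right, this step is a 1,3-dipolar cycloaddition of nitrous oxide to an alkyne. Nitrous oxide is a chain of three atoms: N9 stands in the middle with the formal positive charge, N6 stands at one end with the formal negative charge, and O7 stands uncharged at the other end, with N9 double-bonded to both. The alkyne has two different ends. C8 carries a methyl group. C5 carries a benzene ring, and that ring has a fluorine ortho to the ring carbon bonded to C5. O7-N9 drops to a single bond. C5-C8 is a triple bond in the alkyne and a ring bond in the product. The product ring is five-membered and runs C5, O7, N9, N6, C8, with the methyl group on C8 and the fluorophenyl group on C5. The product shows no formal charges. The geometries are those optimised in the gas phase, and a solvent model enters by single-point energies on them; every barrier here is an electronic energy at B3LYP-D3(BJ)/def2-SVP; a barrier is counted from the separated molecules. This step's barrier stands at 26.3 kcal/mol in a conductor-like polarizable continuum model of acetonitrile and at 25.6 kcal/mol in the SMD (solvation model based on density) continuum model of acetonitrile: the change of model shifts the barrier by -0.7 kcal/mol. Taking the 99 counted steps of the class together, the barrier shifts by a median of -1.1 kcal/mol, in eight of ten steps by -1.2 kcal/mol to -0.7 kcal/mol; this step belongs to those counted and lies at the upper edge of that span. When a further step of the class is taken up, the barrier in the conductor-like model of acetonitrile less 1.1 kcal/mol serves as the estimate of the one in the SMD model of acetonitrile, the margin being 0.4 kcal/mol (so far does the span reach from its median); the margin takes up the spread of the shift: how near a continuum model comes to a real solvent is another matter. Taking this step as the case, 26.3 kcal/mol less 1.1 kcal/mol is 25.2 kcal/mol; the barrier computed in the SMD model of acetonitrile is 25.6 kcal/mol, a distance of 0.4 kcal/mol, inside the margin; with nothing taken off the gap would be 0.7 kcal/mol.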